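Where on its path does the saddle point of this step lie, and how does that stand among the steps of its class?

Begin at the reactant end of the path, before any bond has started to change. The reaction as drawn sets out from two separate ketenes: `C[C:8](C)=[C:4]=O.CC(C)C=[C:1]=[O:9]>>CC(C)/C=[C:1]1/[C:8](C)(C)[C:4](=O)[O:9]1`. The step drawn here, read from left to right, is a [2+2] cycloaddition of two ketenes to a 4-alkylidene beta-lactone (the diketene type).

Take the two molecules in turn. One ketene is `C[C:8](C)=[C:4]=O`. C8 is its terminal carbon, and it carries two methyl groups and no hydrogen. C8 is double-bonded to C4, the central carbon of this ketene, and C4 is double-bonded to an oxygen that has no label.

The other ketene is `CC(C)C=[C:1]=[O:9]`. Its central carbon is C1, which is double-bonded to O9 on one side and to an unlabelled carbon on the other. That unlabelled carbon carries one hydrogen and an isopropyl group. The isopropyl group therefore stands on the neighbour of C1, and C1 itself bears no alkyl group. In the reactants, C4 and O9 carry no alkyl group either.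

Now read across the arrow. Two bonds form. C8-C1 is a new carbon-carbon bond, joining the carbon with the two methyl groups in one ketene to the central carbon of the other. C4-O9 is a new carbon-oxygen bond, joining the central carbon of the one ketene to the oxygen of the other. No bond breaks as drawn. C8-C4 drops to a single bond, and C1-O9 drops to a single bond. The unlabelled oxygen on C4 remains a carbonyl oxygen, and the double bond from C1 to the carbon with the isopropyl group remains as well.

The drawn product is `CC(C)/C=[C:1]1/[C:8](C)(C)[C:4](=O)[O:9]1`, and it holds a four-membered ring. Around that ring, C1 is joined to C8, C8 to C4, C4 to O9, and O9 to C1. In the product, C8 carries both methyl groups, C4 is the carbonyl carbon of the lactone, and C1 holds the double bond that leads out of the ring to the carbon with the hydrogen and the isopropyl group.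

How far a bond has come means the share that it has made of its change in Wiberg bond order between the path's two ends; energies are electronic, at B3LYP-D3(BJ)/def2-SVP, in the gas phase, counted from the complex of the two partners. This step's barrier is 20.0 kcal/mol and its reaction energy -28.8 kcal/mol. At the saddle point C8-C1 measures 1.67 Å (bond order 0.69) and C4-O9 measures 2.45 Å (bond order 0.13). At the saddle point the two forming bonds have come 42% of their way on the mean; its class, 251 steps computed alike, has a median of 33%, with eight of ten from 26% to 44%: this step lies inside that span. Up to a reaction energy of -30.8 kcal/mol, their median, these steps make up the more downhill half, with saddle points at a median of 28%; the other half at 39%: in this class the bonds have come less far at the saddle points of the more downhill steps; this step is of the less downhill half. Over 87 classes computed alike the classes' saddle points lie at a median of 27% in the most downhill third of the classes, by their median reaction energies (-107.9 kcal/mol to -31.5 kcal/mol), of 39% in the middle third and of 51% in the third at the uphill end (-9.5 kcal/mol to +39.7 kcal/mol); this step's class, at -30.8 kcal/mol, stands in the middle third; for related steps textbooks know this direction, the more downhill the earlier the saddle point, as the Hammond postulate. In 97 of every 100 steps of this step's class the bond that stands in C8-C1's place is further along at the saddle point than the one in C4-O9's, in 0 the other way round; in 3 the two are level or no call can be made; in this step C8-C1 is the further along.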